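`C[C:4]1=[CH:10][C@@H:5]2[C:9](=O)[O:8][C@H:6]1[CH:1]=[C:7]2c1cccs1>>C[c:4]1[cH:10][cH:5][c:7](-c2cccs2)[cH:1][cH:6]1.O=[C:9]=[O:8]`

`CC(C)(C)[C:7]1=[CH:1][C@H:6]2[C:4](C)=[CH:10][C@@H:5]1[C:9](=O)[O:8]2>>CC(C)(C)[c:7]1[cH:5][cH:10][c:4](C)[cH:6][cH:1]1.O=[C:9]=[O:8]`

One class holds both reactions shown: taken from left to right as drawn, either one is a retro-Diels-Alder loss of carbon dioxide from the bicyclic adduct of a 2-pyrone and an alkyne.

The single change between the two structures is the group on C7: a 2-thienyl group in the 2-thienyl member, a tert-butyl group in the tert-butyl member. The left-hand side of each reaction holds one molecule, a bicyclic lactone. Its six-membered carbon ring runs through C1, C7, C5, C10, C4 and C6, with double bonds at C7-C1 and C10-C4, and the lactone link of C9 and O8 bridges C5 and C6. The right-hand side holds two molecules: a benzene ring made of those six carbons, and carbon dioxide, which contains C9 and O8.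

C5-C9 breaks and C6-O8 breaks, in both reactions. The right-hand side has no bond between atoms that are unbound on the left-hand side. O8-C9 rises to a double bond in carbon dioxide. C5-C10, C5-C7, C4-C6 and C6-C1 are single bonds on the left-hand side and gain double-bond character as bonds of the benzene ring. C10-C4 and C7-C1 are likewise bonds of that ring on the right-hand side.

On the left-hand side, the varied group stands on C7, a ring carbon of the C7-C1 double bond. C7 is next to C5, the atom at which C5-C9 breaks, and C1 stands between C7 and C6, the atom at which C6-O8 breaks. On the right-hand side, the group stands on C7 of the benzene ring, with C5 beside it.

The reaction energies compared come from the single level B3LYP-D3(BJ)/def2-SVP, for the gas phase; both reaction energies are defined alike: the difference between the separate, relaxed molecules of the two sides, with the left-hand side subtracted; reaction energies are ranked with their signs, the more negative being the lower, and not ranked at 1.0 kcal/mol or less apart; reactants and products keep the structures optimised at B3LYP-D3(BJ)/def2-SVP, where their harmonic frequencies are computed as well; each free energy is that of ideal gases at 1 atm and 298.15 K; both reactions split one molecule into two; the entropy gained with the new free motion enters only the free energy, with a minus sign.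

Taken in electronic energy, the reaction energy is -44.1 kcal/mol in the 2-thienyl member's case and -42.2 kcal/mol in the tert-butyl member's: a difference of 1.9 kcal/mol, and the 2-thienyl member lies lower.

The 2-thienyl member's reaction energy in free energy amounts to -58.5 kcal/mol, the tert-butyl member's to -56.6 kcal/mol; the difference comes to 1.9 kcal/mol, and the lower value belongs to the 2-thienyl member.

The difference, the tert-butyl member's reaction energy less the 2-thienyl member's, is itself a reaction energy: that of a formal exchange, the tert-butyl member's reaction run forwards and the 2-thienyl member's run backwards.

The step from electronic energy to free energy changes the reaction energy of the 2-thienyl member by -14.4 kcal/mol and that of the tert-butyl member by -14.4 kcal/mol: the difference stays at +1.9 kcal/mol, the same to the tenth.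

From 245 reactions of this class 326 pairs were formed and counted: one reaction energy shifts by 13.4 kcal/mol and a pair's difference by 0.4 kcal/mol (median sizes); in eight pairs out of ten the difference changes by 0.8 kcal/mol at most; of 247 pairs with a lower member in electronic energy, that member is still the lower in free energy in 213, the other one in none, and the call is too close in 34; that count includes this pair.

For one more pair from the class, the difference in electronic energy is kept as the estimate in free energy, with 0.8 kcal/mol either way covering eight cases out of ten; of the 247 ranked pairs the ranking survives in 213; single reaction energies are shifted at least twice as much, 13.4 kcal/mol against 0.4 kcal/mol in the median; the 0.8 kcal/mol reflects how the differences scatter, not how accurate the harmonic treatment is.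

The rule holds exactly here: the difference is the same to the tenth at both settings; the ranking is the same both times: the 2-thienyl member lies lower in electronic energy and in free energy.

How often such an estimate holds was counted on some computed cases of the class; for further cases it may hold less often.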